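Student: When somebody quotes "the barrier" for this sulfoxide elimination, which number do they mean?

Tutor: Let us begin with the structure, `C=C[CH2:6][CH2:4][S@:8](C)=[O:2]`. S8 carries a methyl group, the oxygen O2 and the methylene carbon C4. C4 is joined to C6, and C6 bears the hydrogen H6 and a vinyl group. On the product side stand `C=C[CH:6]=[CH2:4]` and `C[S:8][OH:2]`. Reading one side against the other, H6-O2 forms, H6-C6 breaks, C4-S8 breaks, S8-O2 drops to a single bond, and C6-C4 rises to a double bond.

A forecaster who saw only these structures expected one pass with no intermediate. The forecaster reasoned that H6 is allylic, so that the growing double bond would already be conjugated with the vinyl group. It reasoned further that negative charge building on C6 would be spread onto the terminal carbon. Both effects should trim the barrier below that of a plain dialkyl sulfoxide. The methyl group on sulfur was thought to be a spectator. For the reaction energy, the forecaster argued that the bonds given up should outweigh those gained, and that the products should therefore lie above the reactant. It thought that conjugation in the diene would soften that cost.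

Now to your question, which needs a convention: barriers are counted from the reactant at its lowest located minimum; unless something else is named they are given in electronic energy, in the gas phase, at ωB97M-V/def2-TZVP//B3LYP-D3(BJ)/def2-SVP. For this saddle point the calculation gives a barrier in electronic energy above the reactant at its lowest located minimum at ωB97M-V/def2-TZVP//B3LYP-D3(BJ)/def2-SVP in the gas phase that comes to 33.6 kcal/mol. On the height of the climb, the blind forecast of 26.0 kcal/mol for the barrier in electronic energy above the reactant at its lowest located minimum at ωB97M-V/def2-TZVP//B3LYP-D3(BJ)/def2-SVP in the gas phase came out 7.6 kcal/mol too low. The two sides of the equation are separated by a reaction energy in electronic energy between the separate, relaxed molecules of the two sides at ωB97M-V/def2-TZVP//B3LYP-D3(BJ)/def2-SVP in the gas phase that comes to 15.3 kcal/mol. The blind forecast of 8.0 kcal/mol for the reaction energy in electronic energy between the separate, relaxed molecules of the two sides at ωB97M-V/def2-TZVP//B3LYP-D3(BJ)/def2-SVP in the gas phase came out 7.3 kcal/mol too low.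

The starting point of the count can be changed. Following the path back from the saddle point ends in a minimum of its own, and from there one finds a barrier in electronic energy above the minimum at the reactant end of the path at ωB97M-V/def2-TZVP//B3LYP-D3(BJ)/def2-SVP in the gas phase that comes to 32.3 kcal/mol.

Next, the level of theory: with the saddle point and the minima on both sides kept as optimised at B3LYP-D3(BJ)/def2-SVP, the barrier in electronic energy above the reactant at its lowest located minimum in the gas phase comes to 22.1 kcal/mol at B3LYP-D3(BJ)/def2-SVP, 32.0 kcal/mol at M06-2X/def2-TZVP, 23.4 kcal/mol at PBE0-D3(BJ)/def2-SVP and 33.6 kcal/mol at ωB97M-V/def2-TZVP. Against the geometry's own level, going from B3LYP-D3(BJ)/def2-SVP to M06-2X/def2-TZVP//B3LYP-D3(BJ)/def2-SVP, in electronic energy in the gas phase, raises the barrier, counted from the reactant at its lowest located minimum, by 9.9 kcal/mol. Likewise, going from B3LYP-D3(BJ)/def2-SVP to PBE0-D3(BJ)/def2-SVP//B3LYP-D3(BJ)/def2-SVP, in electronic energy in the gas phase, raises the barrier, counted from the reactant at its lowest located minimum, by 1.3 kcal/mol.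

The medium comes at the end. For acetonitrile there are two models: going from the gas phase to a conductor-like polarizable continuum model of acetonitrile at B3LYP-D3(BJ)/def2-SVP, in electronic energy, raises the barrier, counted from the reactant at its lowest located minimum, by 2.1 kcal/mol, and going from the gas phase to the SMD (solvation model based on density) continuum model of acetonitrile at B3LYP-D3(BJ)/def2-SVP, in electronic energy, raises the barrier, counted from the reactant at its lowest located minimum, by 1.1 kcal/mol. For toluene, going from the gas phase to a conductor-like polarizable continuum model of toluene at B3LYP-D3(BJ)/def2-SVP, in electronic energy, raises the barrier, counted from the reactant at its lowest located minimum, by 1.1 kcal/mol. With the other toluene model, going from the gas phase to the SMD (solvation model based on density) continuum model of toluene at B3LYP-D3(BJ)/def2-SVP, in electronic energy, moves the barrier, counted from the reactant at its lowest located minimum, by 0.5 kcal/mol, which counts as about the same.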